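`N#C[C@@H]1[NH:1][CH2:7]1`

Question: for the shift of H7 from C7 to N1 in `N#C[C@H]1CN1`, how high is the barrier, how long are the two changing bonds at the saddle point, and where on the path does that saddle point lie?

The forecaster could see the two drawn structures, the list of bonds that change, the level and the medium. It could see no energy, no distance and no charge from the calculation. The labelled reaction is `N#C[C@@H]1[NH:1][CH2:7]1>>N#C[C@@H]1[NH2+:1][CH-:7]1`. The reactant is a ring of three atoms: N1, C7 and a carbon that carries the cyano group. In this step C7-H7 breaks and N1-H7 forms. N1 and C7 are already bonded to each other, so the reacting atoms H7, C7 and N1 themselves make a ring of three atoms. In the product `N#C[C@H]1[CH-:7][NH2+:1]1`, C7 is drawn with a negative formal charge and N1 with a positive one. The cyano group stands on the other ring carbon and has no bond to C7.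

The forecaster reasoned that the cyano group could help the negative carbon only weakly from that position. It reasoned that separated charges would find no relief in this medium, so that the product should lie high above the reactant. The barrier was expected to lie above that again, because the forecaster pictured H7 bridging two atoms that are already bonded, with a very acute angle at the hydrogen and two weak partial bonds. The lone pair on nitrogen was thought to be poorly placed to receive the proton. The forecaster thought that the high s-character of the carbon-hydrogen bond on the ring should take some energy off, and it held that the cost of the geometry would outweigh this. From the expected climb to the product the forecaster inferred a saddle point that should look like the product. It therefore expected the bond from carbon to hydrogen to be stretched a good way and the bond from nitrogen to hydrogen to be substantially made.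

Now the calculation, geometry first. The path runs in one stage. The hydrogen starts with a C7-H7 distance of 1.09 Å at the reactant end of the path. At the saddle point the calculation gives N1-H7 at 1.17 Å and C7-H7 at 1.40 Å at the transition state. The migration ends with an N1-H7 distance of 1.02 Å at the product end of the path. For what comes next, the bond orders are of Wiberg's kind, in the IAO basis and the charges are IAO charges. The bridging hydrogen is held by an N1-H7 bond order of 0.53 at the transition state and a C7-H7 bond order of 0.37. As a measure of the whole change, the two forming and breaking bonds have made 60% of their change in bond order on average. The charges at the start are -0.15 e on C7 at the reactant end of the path and 0.15 e on H7. At the saddle point the calculation gives -0.33 e on C7 at the transition state and 0.28 e on H7.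

For the energies a convention is needed: unless something else is named, an energy here is an electronic energy at B3LYP-D3(BJ)/def2-SVP in the gas phase, and a barrier is counted from the minimum at the reactant end of the path. The calculation gives a reaction energy of 53.9 kcal/mol in electronic energy between the minima at the two ends of the path at B3LYP-D3(BJ)/def2-SVP in the gas phase. Across the functionals, the same saddle point gives a barrier in electronic energy above the minimum at the reactant end of the path in the gas phase of 71.8 kcal/mol at M06-2X/def2-TZVP, 69.4 kcal/mol at ωB97M-V/def2-TZVP and 70.4 kcal/mol at B3LYP-D3(BJ)/def2-SVP.

The verdicts go guess by guess. On the height: the blind forecast of 68.0 kcal/mol for the barrier in electronic energy above the minimum at the reactant end of the path at B3LYP-D3(BJ)/def2-SVP in the gas phase came out 2.4 kcal/mol too low. On the breaking bond: the blind forecast of 1.40 Å for C7-H7 at the transition state came out exactly right, which counts as a hit. On the forming bond: the forecast of 1.28 Å for N1-H7 came out 0.11 Å too long, which counts as a hit. On the place of the saddle point: the blind forecast that the transition state would be late holds: the saddle point is late.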